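Let us write the step across the top of the board and take it slowly: `c12c(N3CCCNS3(=O)=O)c(n(Cc3cc(ncc3)N)c1ccc(c2)Cl)[C@@]([O-:7])([NH+:10]1CCCC1)OCC(F)(F)F.[c:3]1([nH:6]cccc1)=[O:1]>>FC(CO[C@]([N:10]1CCCC1)(c1n(Cc2ccnc(N)c2)c2ccc(cc2c1N1CCCNS1(=O)=O)Cl)[OH:7])(F)F.c1[n:6][c:3]([OH:1])ccc1`. The forecaster thought at once of the separated charges on the first molecule, and it reasoned that in the gas phase they would be costly to keep.

Let us read the drawing before going on. In that molecule, the substrate, O7 bears a negative charge and N10 bears a positive charge and H10, and both are bonded to one carbon. In the second molecule, the pyridone, H6 sits on N6, and O1 is bonded to C3 next to it. As drawn, O7-H6 and H10-O1 form, while N10-H10 and N6-H6 break. The change drawn is a proton relay through 2-pyridone which converts a zwitterionic tetrahedral adduct into the neutral one.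

The forecaster assumed that the neighbouring groups would temper the basicity of O7 and that it would remain a very strong base toward N6-H6. It expected the contact between H6 and O7 to be strongly polarised in the reactant. It judged that the ammonium at N10 would be a good acid. It reasoned that O1 would grow more basic once H6 began leaving. The forecaster concluded that the climb should be an easy one. It pictured the motion of H6 from N6 toward O7 as the main event, so N6-H6 should be the more stretched bond at the transition state, and N10-H10 should be stretched less.

Now we turn to the calculation. Both energies and geometries were taken from the neural network potential OrbMol v2. A word on the energies: the zero is the reactant-side minimum, with gas-phase electronic energy; in that minimum the molecules form one complex.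

How high is the climb? The calculation gives a 4.5 kcal/mol barrier, and the blind guess of 3.0 kcal/mol for the barrier lies 1.5 kcal/mol under the calculated value. Across the step as a whole we have a reaction energy of -0.8 kcal/mol from one end of the path to the other, where the products lie together as one complex. One conformer and arrangement of the partners was followed, and a lower one may exist.

Now we look at the saddle point itself. The bond orders are Wiberg's, from GFN2-xTB. We begin with the two bonds that form. O7-H6 at the saddle, 1.16 Å, is shorter than H10-O1, 1.48 Å. The product has O7-H6 of length 1.00 Å at the path's product end and an H10-O1 distance of 1.01 Å in the path's last minimum. The saddle point carries an O7-H6 bond order of 0.49 at the transition state and an H10-O1 bond order of 0.19. At C3 we read an O1-C3 bond order of 1.38.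

Next on the board is N10-H10, which breaks. The saddle point has an N10-H10 bond order of 0.70. The reactant has N10-H10 of length 1.04 Å in the path's first minimum, and the transition state has N10-H10 measuring 1.10 Å in the transition structure. The forecast of 1.15 Å for N10-H10 is 0.05 Å longer than the calculated value.

That leaves N6-H6, the other bond that breaks. The saddle point has an N6-H6 bond order of 0.38. The reactant has N6-H6 at 1.05 Å in the path's first minimum, and the transition state has N6-H6 measuring 1.34 Å at the saddle. The guess of 1.32 Å for N6-H6 is 0.02 Å shorter than the calculated value. The potential approximates ωB97M-V with def2-TZVPD. A fit to DFT on related steps lowered the energy of the saddle point by three tenths of a kcal/mol. Zero-point energy is left out of the electronic energies, while a hydrogen moves in this step.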